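`C=CC[N+:9](=[CH2:2])[O-:3].C1CC1[CH:4]=[CH2:6]`

Two bonds have to be made here: C2-C4 forms and O3-C6 forms. None of the drawn bonds breaks outright. The first partner is `C=CC[N+:9](=[CH2:2])[O-:3]`, which carries a formal positive charge on N9 and a formal negative charge on O3, with the methylene carbon C2 double-bonded to N9 and an allyl group on the same nitrogen. The second partner is `C1CC1[CH:4]=[CH2:6]`, a vinyl group on a cyclopropane, where C4 is the carbon that holds the three-membered ring and C6 is the free methylene end. The product is `C=CC[N:9]1[CH2:2][C@@H:4](C2CC2)[CH2:6][O:3]1`. In it, C2 is joined to C4 and O3 to C6, so a saturated ring of five atoms has closed, with the cyclopropyl group on C4 and the allyl group still on N9. As the ring closes, C2-N9 drops to a single bond and C4-C6 drops to a single bond. The allyl double bond and the cyclopropane are drawn the same on both sides.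

The reacting atoms form a ring of five at the saddle point, and the calculation followed the exo arrangement. That leaves several things open for anyone who wants to picture the event. How long are the two new bonds at the top of the hill? Where on the path does the top lie? Does carbon or oxygen close its bond further by that point? And how high is the climb?

Two conventions come first. On the bonding side, the charges are IAO charges and the bond orders are of Wiberg's kind, in the IAO basis. On the energy side, what follows is electronic energy at B3LYP-D3(BJ)/def2-SVP in the gas phase wherever nothing else is named, with each barrier counted from the complex of the two partners.

Start at the reactant end and look at the two gaps that have to close, one between C2 and C4 and one between O3 and C6. In the computed path, 1% into the stretch of the path in which the bonds change, the electronic energy at B3LYP-D3(BJ)/def2-SVP in the gas phase stands at 6.7 kcal/mol above the complex of the two partners; C2-C4 is 2.79 Å long (bond order 0.05), O3-C6 is 2.59 Å long (0.06).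

The next thing to ask is whether the path between here and the product holds a resting place. According to the calculation, the path runs in one stage.

Now move along to the top and look at the same two gaps again, and at the bond orders that go with them. There, 52% into the stretch of the path in which the bonds change, the electronic energy at B3LYP-D3(BJ)/def2-SVP in the gas phase stands at 16.9 kcal/mol above the complex of the two partners; C2-C4 is 2.16 Å long (bond order 0.40), O3-C6 is 2.12 Å long (0.36). As to where the summit sits, the transition state lies at 52% of the stretch of the path in which the bonds change. Going by the bonds themselves, judged by how far the bond changes have come, the transition state is early.

Which of the two new bonds has come further at that point? In the optimised saddle point, at the transition state, C2-C4 and O3-C6 are about equally far along. For each bond there is also a midpoint on the path to look at. On the carbon side, C2-C4 reaches half of its change at 57% of the stretch of the path in which the bonds change. On the oxygen side, O3-C6 reaches half of its change at 60% of that stretch.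

What remains is the height of the hill. The geometry's own method yields a barrier in electronic energy above the complex of the two partners at B3LYP-D3(BJ)/def2-SVP in the gas phase that comes to 16.9 kcal/mol. A single-point energy on the same geometries returns a barrier in electronic energy above the complex of the two partners at ωB97M-V/def2-TZVP//B3LYP-D3(BJ)/def2-SVP in the gas phase that comes to 19.5 kcal/mol.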